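In `COC(=O)[C:6]1=[C:5](c2cccc(F)c2)[CH2:9][S:3](=O)(=O)[CH2:1]1>>COC(=O)[C:6]([C:5](c1cccc(F)c1)=[CH2:9])=[CH2:1].O=[S:3]=O`, which bonds have to be made and which have to be broken?

Two bonds have to break, C9-S3 and C1-S3, and the bonds to be made lie between atoms that are already neighbours: C9-C5 rises to a double bond and C6-C1 rises to a double bond. Between them, C5-C6 drops to a single bond. As drawn, from left to right, this step is a cheletropic loss of sulfur dioxide from a 3-sulfolene to a diene.

Take the left side of the arrow now. The reactant `COC(=O)[C:6]1=[C:5](c2cccc(F)c2)[CH2:9][S:3](=O)(=O)[CH2:1]1` holds a five-membered ring of four carbons and one sulfur. Starting from C6, the ring runs through C5, C9, S3 and C1, and C1 closes back onto C6. C5 and C6 are the two carbons of the ring's double bond, and each carries one substituent and no hydrogen. On C5 stands a phenyl ring with a fluorine in the meta position. On C6 stands a methyl ester, attached through its carbonyl carbon. C9 and C1 are methylene carbons, each with two hydrogens, and they flank S3. S3 carries two doubly bonded oxygens besides those two carbons.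

On the right side of the arrow stand two separate molecules. One is the open-chain diene `COC(=O)[C:6]([C:5](c1cccc(F)c1)=[CH2:9])=[CH2:1]`, whose four-carbon backbone runs C9, C5, C6, C1, with a methylene group at each end. The other is sulfur dioxide `O=[S:3]=O`, with S3 as its central atom between two oxygens.

Only the level of the energy changes: the geometries are those of B3LYP-D3(BJ)/def2-SVP; the energies are electronic, in the gas phase; by reaction energy is meant the difference between the separate, relaxed molecules of the two sides. This step's reaction energy reads 2.2 kcal/mol at B3LYP/def2-SVP and 8.5 kcal/mol at B3LYP-D3(BJ)/def2-SVP: a shift of +6.3 kcal/mol. For this class (493 counted steps), the shift has its median at +7.6 kcal/mol; +6.3 kcal/mol to +10.1 kcal/mol holds eight of ten; among those counted, this step lies at the lower end of that span. Given a further step of the class, the reaction energy at B3LYP-D3(BJ)/def2-SVP is estimated as the one at B3LYP/def2-SVP plus 7.6 kcal/mol, allowing 2.5 kcal/mol (how far the span above reaches from its median); the margin tells how well the one level can stand in for the other in this class, not how accurate either is. Worked on this step, 2.2 kcal/mol plus 7.6 kcal/mol makes 9.8 kcal/mol; at B3LYP-D3(BJ)/def2-SVP the calculation gives 8.5 kcal/mol; the difference, 1.3 kcal/mol, is inside the margin. A basis as small as def2-SVP describes oxidised sulfur poorly. With the geometries unchanged, a better level, ωB97M-V/def2-TZVP, gives this step a reaction energy of +16.7 kcal/mol.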